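Faced with `FC(F)(F)[C:10]1=[C:3](C2CCC2)[C:5](=[O:8])[C:4](=[O:6])[O:2]1>>[O+:6]#[C-:4].FC(F)(F)[C:10](=[O:2])[C:3](C1CCC1)=[C:5]=[O:8]`, the forecaster thought straight away of C4, the carbon that would have to leave as carbon monoxide. As drawn, from left to right, this step is a loss of carbon monoxide from a furan-2,3-dione to an alpha-oxoketene.

Read off the drawing, the ring has five atoms: O2, C4, C5, C3 and C10. C4 is bound to the ring oxygen O2, to the ketone carbon C5 and to its own oxygen O6. The trifluoromethyl group stands on C10 and the cyclobutyl group on C3. O2-C4 and C4-C5 both break, and no new bond forms. What stays behind rearranges: O2-C10 rises to a double bond, C3-C10 drops to a single bond and C5-C3 rises to a double bond, while in the departing carbon monoxide C4-O6 rises to a triple bond. For a practical chemist, the questions are how far those two breaking bonds stretch at the top of the climb, how far along the path that top sits, and how much the climb costs.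

C4-C5 joins two carbonyl carbons. The forecaster reasoned that this bond would already be weakened by those electron-poor neighbours and by the ring. It expected that bond to be the more advanced of the two at the transition state. The forecaster argued that O2-C4 would lag because the oxygen lone pair should still feed into the departing carbonyl. It concluded that the carbon-carbon separation would be the greater of the two at the top. The forecaster judged that breaking two strong bonds with only partial compensation from developing conjugation would make the step costly. It also thought that the very stable carbon monoxide would keep the transition state from coming late, and it pictured that point roughly midway along the path.

Now the optimised saddle point, which carries a single imaginary frequency of 248i cm-1. The ring starts with O2-C4 at 1.39 Å at the reactant end of the path and opens to O2-C4 at 2.12 Å at the transition state. The forecast of 1.85 Å for O2-C4 came out 0.27 Å too short. The carbon-carbon bond goes from C4-C5 at 1.55 Å at the reactant end of the path to C4-C5 at 2.06 Å at the transition state. The forecast of 2.05 Å for C4-C5 came out 0.01 Å too short, which counts as a hit. But the forecast that the carbon-carbon separation would be the greater of the two does not hold.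

The bond orders come next, and the charges are IAO charges and the bond orders are of Wiberg's kind, in the IAO basis, at B3LYP-D3(BJ)/def2-SVP. O2-C4 has made 79% of its change in bond order at the transition state, and C4-C5 has made 57% of its change in bond order. The forecast that C4-C5 would be the more advanced of the two does not hold. On average the two breaking bonds stand at 68% of their change in bond order. The blind forecast that the transition state would be central does not hold: the saddle point is late. As for the sequence, along the path O2-C4 changes before C4-C5, and along the path the bonds change in one stage.

Around the rest of the ring, the saddle point shows a bond order of 1.61 for O2-C10 at the transition state, a bond order of 1.23 for C3-C10 and a bond order of 1.39 for C5-C3. The departing carbon monoxide unit has a bond order of 2.42 for C4-O6, and the ketene end has a bond order of 1.95 for C5-O8. The motion across the top has its own split: O2-C4 makes up 35% of the stretching of the two breaking bonds in the imaginary mode, and C4-C5 makes up 65% of the stretching of the two breaking bonds in the imaginary mode.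

The charges complete the structural account. The ring oxygen goes from a charge of -0.30 e on O2 at the reactant end of the path to a charge of -0.39 e on O2 at the transition state. The leaving carbon goes from a charge of 0.47 e on C4 at the reactant end of the path to a charge of 0.29 e on C4 at the transition state.

What remains is the price of the step. Barriers are counted from the minimum at the reactant end of the path; unless something else is named they are given in free energy (low modes after Grimme, 1 atm), in the gas phase, at ωB97M-V/def2-TZVP//B3LYP-D3(BJ)/def2-SVP. The step as a whole carries a reaction energy of 4.4 kcal/mol in free energy (low modes after Grimme, 1 atm) between the minima at the two ends of the path at ωB97M-V/def2-TZVP//B3LYP-D3(BJ)/def2-SVP in the gas phase. The climb itself comes out as a barrier of 24.5 kcal/mol in free energy (low modes after Grimme, 1 atm) above the minimum at the reactant end of the path at ωB97M-V/def2-TZVP//B3LYP-D3(BJ)/def2-SVP in the gas phase. The blind forecast of 28.0 kcal/mol for the barrier in free energy (low modes after Grimme, 1 atm) above the minimum at the reactant end of the path at ωB97M-V/def2-TZVP//B3LYP-D3(BJ)/def2-SVP in the gas phase came out 3.5 kcal/mol too high.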